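Let us put on the board what the forecaster could see, and what not. It had the two drawn molecules, the list of bonds that change, and the method; it had no number from the calculation. The whole step is `[H]/N=[CH:7]/[O:6]C.C=[C:4]=[O:9]>>[H]/N=[CH:7]/[O:9][C:4](=C)[O:6]C`. To fix names, partner A is `C=[C:4]=[O:9]`, which bears C4 and O9, and partner B is `[H]/N=[CH:7]/[O:6]C`, which bears O6 and C7. Reading the drawing, C4-O6 forms, C7-O9 forms, and C7-O6 breaks. The methoxy oxygen moves from one carbon to the other, and the oxygen that was on C4 ends up bridging C4 and C7. At the saddle point the reacting atoms make a ring of four atoms: C4, O6, C7 and O9.

Now the reasoning from the structures alone. The forecaster reasoned that C4 would accept electron density from O6 readily. It thought that positive charge growing on C7 should be steadied by the neighbouring nitrogen, and that O9 would take on negative charge and close onto C7. The forecaster argued that the cumulated partner would have to bend and that neither partner should be prepared for a four-atom ring. It expected this cost to be real, but it expected the support given to both growing charges to keep the barrier under that of an unassisted exchange of this kind. For the geometry, the forecaster pictured C4-O6 and C7-O6 each about midway between a bonded and a nonbonded separation. From those distances it concluded that the transition state would be central.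

We turn to the optimised saddle point, and we begin with geometry. It is a proper saddle point, with a single imaginary frequency of 508i cm-1, and the path has a single stage. The new bond to the methoxy oxygen comes out as C4-O6 at 1.48 Å at the transition state. On that distance, the forecast of 1.85 Å for C4-O6 is 0.37 Å longer than the calculated value. For reference, the same pair of atoms ends as C4-O6 at 1.34 Å at the product end of the path.

Next on the board is the bond that the methoxy oxygen gives up. It starts as C7-O6 at 1.34 Å at the reactant end of the path, and the saddle point has C7-O6 at 1.70 Å at the transition state. The forecast of 1.80 Å for C7-O6 is 0.10 Å longer than the calculated value and counts as a hit. The remaining contact of the ring is C7-O9 at 1.87 Å, and C7-O6 at the transition state, 1.70 Å, is shorter than C7-O9, 1.87 Å.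

How far along is each bond in electronic terms? A word on definitions: charges are IAO charges and bond orders are Wiberg bond orders in the IAO basis, at B3LYP-D3(BJ)/def2-SVP. With that in hand, C4-O6 has made 73% of its change in bond order at the transition state, and C7-O9 has made 37% of its change in bond order. For the bond being given up, C7-O6 has made 51% of its change in bond order. Over the set, on average the three forming and breaking bonds stand at 54% of their change in bond order. As to where the saddle point sits along the path, the blind forecast that the transition state would be central holds: this is a central transition state.

We also ask how charge moves between the two molecules. In the calculation, partner B has given up 0.27 e of charge at the transition state. The frontier orbitals are worth a line beside it: the gap from the HOMO of partner A to the LUMO of partner B at B3LYP-D3(BJ)/def2-SVP, 7.3 eV, is larger than the gap from the HOMO of partner B to the LUMO of partner A at B3LYP-D3(BJ)/def2-SVP, 6.3 eV.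

Finally, the height of the climb. The convention for the energies we write down: unless something else is named, an energy here is an electronic energy at M06-2X/def2-TZVP on geometries from B3LYP-D3(BJ)/def2-SVP in the gas phase, and a barrier is counted from the separated molecules. We split the climb at the geometry level into what it costs to deform each molecule and what they get back from each other: the 33.3 kcal/mol of electronic energy to distort partner A, the 42.0 kcal/mol of electronic energy to distort partner B and the electronic interaction energy of -29.3 kcal/mol between them add up to the barrier of 46.0 kcal/mol in electronic energy above the separated molecules at B3LYP-D3(BJ)/def2-SVP in the gas phase. Between the two deformation terms, the electronic distortion energy of partner B at B3LYP-D3(BJ)/def2-SVP in the gas phase, 42.0 kcal/mol, is larger than that of partner A, 33.3 kcal/mol. The single-point refinement then yields a barrier of 49.4 kcal/mol in electronic energy above the separated molecules at M06-2X/def2-TZVP//B3LYP-D3(BJ)/def2-SVP in the gas phase. Against this number, the blind forecast of 28.0 kcal/mol for the barrier in electronic energy above the separated molecules at M06-2X/def2-TZVP//B3LYP-D3(BJ)/def2-SVP in the gas phase lies 21.4 kcal/mol under the calculated value.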